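Student: When somebody quotes the barrier of this rearrangement, which number do they mean?

Tutor: Look at the structures before any number. In `CCOC(=O)[C@H:5]([CH2:9][CH:8]=[CH2:1])[CH:6]=[CH2:4]` the carbon C5 bears the ethyl ester group, a vinyl group made of C6 and C4, and an allyl group made of C9, C8 and C1. In the step, C9-C5 breaks and C1-C4 forms. C5-C6 rises to a double bond and so does C8-C9, while C1-C8 drops to a single bond, as does C6-C4. The product `CCOC(=O)/[CH:5]=[CH:6]/[CH2:4][CH2:1][CH:8]=[CH2:9]` has its ester group next to the C5-C6 double bond. At the transition state the reacting atoms form a ring of six atoms, a chair.

The forecaster reasoned that the ester group on C5 would stabilise the character developing at that breaking end. It expected a barrier somewhat below that of the unsubstituted parent diene. For the reaction energy, the forecaster argued that a terminal alkene would become a more substituted one, and that conjugation with the carbonyl group would add to the release.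

Now the convention: the level is ωB97M-V/def2-TZVP//B3LYP-D3(BJ)/def2-SVP in the gas phase and the energies are given in electronic energy, unless something else is named; a barrier is counted from the reactant at its lowest located minimum. The saddle point then stands at a barrier in electronic energy above the reactant at its lowest located minimum at ωB97M-V/def2-TZVP//B3LYP-D3(BJ)/def2-SVP in the gas phase that comes to 35.4 kcal/mol. The blind forecast of 30.0 kcal/mol for the barrier in electronic energy above the reactant at its lowest located minimum at ωB97M-V/def2-TZVP//B3LYP-D3(BJ)/def2-SVP in the gas phase was 5.4 kcal/mol too low. The two sides are separated by a reaction energy in electronic energy between the separate, relaxed molecules of the two sides at ωB97M-V/def2-TZVP//B3LYP-D3(BJ)/def2-SVP in the gas phase that comes to -2.3 kcal/mol. As for that energy, the blind forecast of -8.0 kcal/mol for the reaction energy in electronic energy between the separate, relaxed molecules of the two sides at ωB97M-V/def2-TZVP//B3LYP-D3(BJ)/def2-SVP in the gas phase was 5.7 kcal/mol too low.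

The same saddle point carries other numbers. With vibrations in their ground state included, going from electronic energy to electronic energy with zero-point energy at B3LYP-D3(BJ)/def2-SVP in the gas phase moves the barrier, counted from the reactant at its lowest located minimum, by 0.7 kcal/mol, which counts as about the same. The enthalpy of activation is the difference in heat content between saddle point and reactant, thermal energy included. Here, going from electronic energy to enthalpy at B3LYP-D3(BJ)/def2-SVP in the gas phase lowers the barrier, counted from the reactant at its lowest located minimum, by 1.4 kcal/mol. One step on, going from electronic energy to free energy (harmonic, 1 atm) at B3LYP-D3(BJ)/def2-SVP in the gas phase moves the barrier, counted from the reactant at its lowest located minimum, by 0.9 kcal/mol, which counts as about the same. Treating the soft vibrations differently leads to a barrier in free energy (low modes after Grimme, 1 atm) above the reactant at its lowest located minimum at ωB97M-V/def2-TZVP//B3LYP-D3(BJ)/def2-SVP in the gas phase that comes to 35.7 kcal/mol, and the other standard state to a barrier in free energy (low modes after Grimme, 1 M) above the reactant at its lowest located minimum at ωB97M-V/def2-TZVP//B3LYP-D3(BJ)/def2-SVP in the gas phase that comes to 35.7 kcal/mol.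

Last, the method can change while the geometries stay: on the geometries optimised at B3LYP-D3(BJ)/def2-SVP, the saddle point's and those of the minima on both sides, the barrier in electronic energy above the reactant at its lowest located minimum in the gas phase comes to 28.3 kcal/mol at B3LYP-D3(BJ)/def2-SVP, 29.3 kcal/mol at B3LYP/6-31G(d), 27.6 kcal/mol at B3LYP-D3(BJ)/6-31G(d), 30.2 kcal/mol at PBE0-D3(BJ)/def2-SVP and 35.4 kcal/mol at ωB97M-V/def2-TZVP. Against the geometry's own method, going from B3LYP-D3(BJ)/def2-SVP to PBE0-D3(BJ)/def2-SVP//B3LYP-D3(BJ)/def2-SVP, in electronic energy in the gas phase, raises the barrier, counted from the reactant at its lowest located minimum, by 2.0 kcal/mol.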